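`C[CH:2]=[O:3].C[C:6](C)(C)[O:9]O`

How does the tert-butyl group pass from one oxygen to the other when an aldehyde meets a hydroperoxide, and how high is the climb?

Let us start with what the drawings show. The aldehyde carbon C2 carries a methyl group and a hydrogen, and it is double-bonded to O3, which carries nothing else. In the hydroperoxide the carbon C6 carries three methyl groups and is bonded to O9, and O9 carries a hydroxyl group.

Written out with labels on the reacting atoms, the reaction is `C[CH:2]=[O:3].C[C:6](C)(C)[O:9]O>>C[C@@H:2]([O:3][C:6](C)(C)C)[O:9]O`.

Reading across the arrow, O9-C2 forms and C6-O3 forms, while C6-O9 breaks and C2-O3 drops to a single bond. The four atoms C2, O3, C6 and O9 make up the ring of the transition state. The product carries the hydroperoxide group and the tert-butoxy group on the same carbon, C2.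

Here is what one would expect from the structures alone. The forecaster reasoned that the methyl group would leave C2 only modestly electrophilic. With a hydroxyl group on it, O9 should be a weak nucleophile. The forecaster expected the attack of O9 on C2 to be uphill and to build negative charge on O3. That charge should then pull C6 across. One would expect C6 to take on cationic character between the two oxygens, since the three methyl groups should stabilise a positive charge. The forecaster reasoned that the O9-C2 bond would form first, and that only afterwards would C6 let go of O9 and settle on O3. The path should then run in two stages within one saddle point, addition and then migration. The forecaster judged that the transition state would be late, with the C6-O9 bond still largely intact at the saddle. The forecaster reasoned that the four-atom ring, the charge separation and the transfer of a tertiary carbon would all add to the barrier.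

Now to what the calculation finds along the path. Unless something else is named, an energy here is an electronic energy at B3LYP-D3(BJ)/def2-SVP in the gas phase, and a barrier is counted from the complex of the two partners. By bond order is meant the Wiberg bond order in the IAO basis.

The atoms to look at are the ends of O9-C2, C6-O3 and C6-O9. 1% into the stretch of the path in which the bonds change, the electronic energy at B3LYP-D3(BJ)/def2-SVP in the gas phase stands at 16.7 kcal/mol above the complex of the two partners; O9-C2 is 2.16 Å long (bond order 0.11), C6-O3 is 2.85 Å long (0.00), C6-O9 is 1.52 Å long (0.85).

Where along this stretch is the top of the climb? The transition state comes at 55% of the stretch of the path in which the bonds change.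

How high is that top? The climb comes out as a barrier in electronic energy above the complex of the two partners at B3LYP-D3(BJ)/def2-SVP in the gas phase that comes to 59.6 kcal/mol. Beside it stands a barrier in electronic energy above the complex of the two partners at ωB97M-V/def2-TZVP//B3LYP-D3(BJ)/def2-SVP in the gas phase that comes to 63.9 kcal/mol. The blind forecast of 48.0 kcal/mol for the barrier in electronic energy above the complex of the two partners at B3LYP-D3(BJ)/def2-SVP in the gas phase was 11.6 kcal/mol too low. As for the position of the saddle point, the blind forecast that the transition state would be late holds: judged by how far the bond changes have come, the transition state is late.

Do the bonds change together or one after the other? Along the path O9-C2 changes before C6-O3, and along the path C6-O3 lags behind C6-O9.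

And where does each bond stand at the midpoint of its own change? O9-C2 is half changed at 36% of the stretch of the path in which the bonds change; C6-O9 is half changed at 36% of that stretch; C6-O3 is half changed at 73% of that stretch. C6-O9 thus passes its midpoint before the saddle, so the forecast that it would still be largely intact there does not hold. The blind forecast that O9-C2 would change before C6-O9 along the path stays open: the calculation does not settle it. On the shape of the path, the forecast that the path would run in two stages does not hold: along the path the bonds change in one stage.

Now look at the same three bonds once more, on the far side of the saddle point. 99% into the stretch of the path in which the bonds change, the electronic energy at B3LYP-D3(BJ)/def2-SVP in the gas phase stands at 27.9 kcal/mol above the complex of the two partners; O9-C2 is 1.43 Å long (bond order 0.89), C6-O3 is 1.72 Å long (0.77), C6-O9 is 2.58 Å long (0.01).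

At 99% of that stretch the path is not yet at its end: the energy there lies 30.8 kcal/mol above the minimum at the product end of the path. The calculation gives a reaction energy in electronic energy between the minima at the two ends of the path at B3LYP-D3(BJ)/def2-SVP in the gas phase that comes to -2.9 kcal/mol.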